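Let us put the bonds on the board, reading them off this reaction: `C[C:7]([C-:9](C#N)[N+:4](c1c(F)c(F)c(F)c(F)c1F)=[CH2:5])=[O:3]>>C[C:7]1=[C:9](C#N)[N:4](c2c(F)c(F)c(F)c(F)c2F)[CH2:5][O:3]1`. C5-O3 is the one bond that forms, and the drawing has none that breaks outright. C5 is the methylene end on N4, which bears the formal plus charge and the pentafluorophenyl ring. C9 bears the formal minus charge, the cyano group and the acetyl group, and O3 is the oxygen of that acetyl group. Reading across the two drawings, C9-C7 rises to a double bond. N4-C5 drops to a single bond, and C7-O3 drops to a single bond. In the product the ring runs O3, C5, N4, C9, C7, which makes five atoms. As drawn, from left to right, this step is a ring closure of an acyl azomethine ylide to a 4-oxazoline.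

We have the saddle point and the minima on both sides optimised at B3LYP-D3(BJ)/def2-SVP, and every other level here is a single point on those structures. How high is the saddle point at the geometry's own level? What does each of the other levels give for that climb, and for the reaction energy? How far does each barrier stand from the value at the geometry's own level?

One convention for the board: what follows is electronic energy at B3LYP-D3(BJ)/def2-SVP in the gas phase, with each barrier counted from the reactant at its lowest located minimum, wherever nothing else is named. We write the barriers in a column, one functional and then one basis set after another, with the geometry's own level at the head. In the calculation, keeping the structures of the saddle point and of the minima on both sides as B3LYP-D3(BJ)/def2-SVP gave them, the barrier in electronic energy above the reactant at its lowest located minimum in the gas phase is 6.7 kcal/mol at B3LYP-D3(BJ)/def2-SVP, 6.6 kcal/mol at B3LYP/def2-SVP, 5.9 kcal/mol at B3LYP-D3(BJ)/6-31G(d), 7.0 kcal/mol at B3LYP-D3(BJ)/def2-TZVP, 7.4 kcal/mol at M06-2X/6-311+G(d,p) and 6.9 kcal/mol at ωB97X-D/def2-TZVP.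

Now the reaction energies, in the same order. At the head of the column we write a reaction energy of -10.6 kcal/mol between the reactant and the product, each at its lowest located minimum, in electronic energy at B3LYP-D3(BJ)/def2-SVP in the gas phase. Beside it goes a reaction energy of -11.9 kcal/mol between the reactant and the product, each at its lowest located minimum, in electronic energy at B3LYP/def2-SVP//B3LYP-D3(BJ)/def2-SVP in the gas phase. The next row carries a reaction energy of -11.4 kcal/mol between the reactant and the product, each at its lowest located minimum, in electronic energy at B3LYP-D3(BJ)/6-31G(d)//B3LYP-D3(BJ)/def2-SVP in the gas phase. Under that we write a reaction energy of -8.8 kcal/mol between the reactant and the product, each at its lowest located minimum, in electronic energy at B3LYP-D3(BJ)/def2-TZVP//B3LYP-D3(BJ)/def2-SVP in the gas phase. Then comes a reaction energy of -15.4 kcal/mol between the reactant and the product, each at its lowest located minimum, in electronic energy at M06-2X/6-311+G(d,p)//B3LYP-D3(BJ)/def2-SVP in the gas phase. The column closes with a reaction energy of -13.6 kcal/mol between the reactant and the product, each at its lowest located minimum, in electronic energy at ωB97X-D/def2-TZVP//B3LYP-D3(BJ)/def2-SVP in the gas phase.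

Back to the barriers, where we set each level against the geometry's own, row by row. Starting from the head of the column, in electronic energy in the gas phase, the change from B3LYP-D3(BJ)/def2-SVP to B3LYP/def2-SVP//B3LYP-D3(BJ)/def2-SVP moves the barrier, counted from the reactant at its lowest located minimum, by 0.1 kcal/mol: the two values count as about the same. One row down, in electronic energy in the gas phase, the change from B3LYP-D3(BJ)/def2-SVP to B3LYP-D3(BJ)/6-31G(d)//B3LYP-D3(BJ)/def2-SVP moves the barrier, counted from the reactant at its lowest located minimum, by 0.8 kcal/mol: the two values count as about the same. In the row beneath, in electronic energy in the gas phase, the change from B3LYP-D3(BJ)/def2-SVP to B3LYP-D3(BJ)/def2-TZVP//B3LYP-D3(BJ)/def2-SVP moves the barrier, counted from the reactant at its lowest located minimum, by 0.3 kcal/mol: the two values count as about the same. Taking the next row, in electronic energy in the gas phase, the change from B3LYP-D3(BJ)/def2-SVP to M06-2X/6-311+G(d,p)//B3LYP-D3(BJ)/def2-SVP moves the barrier, counted from the reactant at its lowest located minimum, by 0.7 kcal/mol: the two values count as about the same. Closing the column, in electronic energy in the gas phase, the change from B3LYP-D3(BJ)/def2-SVP to ωB97X-D/def2-TZVP//B3LYP-D3(BJ)/def2-SVP moves the barrier, counted from the reactant at its lowest located minimum, by 0.2 kcal/mol: the two values count as about the same.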